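`CCOC(=O)[CH2:10]/[CH:11]=[CH:9]\[CH:2]=[CH:3]/[CH:5]=[CH2:6]>>CCOC(=O)/[CH:10]=[CH:11]/[CH:9]=[CH:2]\[CH:3]=[CH:5]/[CH3:6]`

`NC(=O)[CH2:10]/[CH:11]=[CH:9]\[CH:2]=[CH:3]/[CH:5]=[CH2:6]>>NC(=O)/[CH:10]=[CH:11]/[CH:9]=[CH:2]\[CH:3]=[CH:5]/[CH3:6]`

As drawn, from left to right, either reaction is a [1,7]-sigmatropic hydrogen shift.

Single change between the two structures: the group on C10. The ethoxycarbonyl member has an ethyl ester there, the carbamoyl member a primary amide, and the rest of the drawing is the same atom for atom. Each reactant is an open chain of seven carbons, running from C10 through C11, C9, C2, C3 and C5 to C6, with double bonds at C11-C9, C2-C3 and C5-C6 and a methylene end at C6. C10 is the saturated carbon of the chain; it holds H10, the changed group and C11. Both members do the same thing: the H10-C6 bond forms and the H10-C10 bond breaks. H10 ends up at the other end of the chain. The double bonds shift by one position along it: C10-C11, C9-C2 and C3-C5 each rise to a double bond, while C11-C9, C2-C3 and C5-C6 each drop to a single bond. The changed group sits directly on a reacting atom: C10 is the carbon that loses H10 and gains the double bond to C11. The group itself has no bond that forms or breaks. Each product is an open chain with three double bonds, a methyl end at C6, and the ester or amide group on C10, now a double-bond carbon.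

Gaps of 1.0 kcal/mol or less are left uncalled; either member's barrier starts from the reactant at its lowest located minimum; the numbers compared are electronic energies at B3LYP-D3(BJ)/def2-SVP; the energies in both media rest on the geometries optimised in the gas phase.

In the gas phase, the ethoxycarbonyl member has a barrier of 17.5 kcal/mol and the carbamoyl member one of 18.9 kcal/mol; the gap is 1.4 kcal/mol, and the lower barrier is the ethoxycarbonyl member's.

The ethoxycarbonyl member comes to a barrier of 18.0 kcal/mol in a conductor-like polarizable continuum model of acetonitrile, the carbamoyl member to one of 18.7 kcal/mol: the two lie 0.7 kcal/mol apart, too close to call.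

With the change of medium the ethoxycarbonyl member's barrier moves by +0.5 kcal/mol and the carbamoyl member's by -0.2 kcal/mol; taken as the carbamoyl member's barrier less the ethoxycarbonyl member's, the gap is +1.4 kcal/mol in the gas phase and +0.7 kcal/mol in the conductor-like model of acetonitrile, a move of 0.7 kcal/mol.

Taking the counted pairs of the class together, 164 pairs of 66 reactions, by size, the median move is 0.5 kcal/mol for a barrier and 0.1 kcal/mol for a gap, and eight gaps of ten move by 0.5 kcal/mol or less; of the 102 pairs whose gap is called in the gas phase, the order in the conductor-like model of acetonitrile is the same in 95, the reverse in none and too close to call in 7; this pair is among those counted.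

For a further pair of this class, the estimate of the gap in the conductor-like model of acetonitrile is the gap in the gas phase, to within 0.5 kcal/mol in eight cases of ten; against a gap's 0.1 kcal/mol, a barrier's own median move is 0.5 kcal/mol: twice as much or more; how true the continuum model is lies outside these numbers.

With 0.7 kcal/mol, the move of this pair's gap lies beyond the allowance of 0.5 kcal/mol; the ethoxycarbonyl member has the lower barrier in the gas phase; in the conductor-like model of acetonitrile the two are too close to call.

How often such an estimate holds was counted on some computed cases of the class; for further cases it may hold less often.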